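`C/[N:4]=[N+:3](\C)[N-:6]C1CC1.C1C[CH:2]=[CH:5]O1`

Two bonds have to be made, N4-C2 and N6-C5, in `C/[N:4]=[N+:3](\C)[N-:6]C1CC1.C1C[CH:2]=[CH:5]O1>>C[N:4]1[N:3](C)[N:6](C2CC2)[C@@H:5]2OCC[C@H:2]12`. No bond has to be broken outright: N4-N3 drops to a single bond, and C2-C5 drops to a single bond.

As drawn, from left to right, this step is a 1,3-dipolar cycloaddition of an azimine to an alkene.

What is the azimine? It is an open chain of three nitrogens, N4, N3 and N6. N4 carries a methyl group and is double-bonded to N3. N3, the middle atom, carries a second methyl group and the positive formal charge. N6 is singly bonded to N3, carries the negative formal charge and bears a cyclopropyl group.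

What is the alkene? It is a five-membered ring of four carbons and one oxygen, with its one double bond between C2 and C5. C5 is bonded directly to the ring oxygen and carries one hydrogen. C2 also carries one hydrogen and is bonded to a methylene group, and a second methylene group links that one to the oxygen.

Which end of the chain meets which carbon? N4, with its methyl group, bonds to C2. N6, with its cyclopropyl group, bonds to C5, the carbon that bears the oxygen. At the transition state the reacting atoms form a ring of five atoms, and its shape is exo.

What is new in the product? A saturated ring of three nitrogens and two carbons now shares the C2-C5 bond with the oxygen ring. The formal charges are gone, and C2 and C5 are each drawn as a stereocentre.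

Gas phase, electronic energies, barriers from the separated molecules; the geometries come from B3LYP-D3(BJ)/def2-SVP.

From M06-2X/def2-TZVP to ωB97M-V/def2-TZVP this step's barrier goes from 8.9 kcal/mol to 8.5 kcal/mol: by -0.4 kcal/mol.

That move has a median of -0.6 kcal/mol in its class (162 steps computed alike) and runs from -1.4 kcal/mol to +0.2 kcal/mol in eight of ten: this step lies inside that span.

Add the class's median to a barrier at M06-2X/def2-TZVP: in eight of ten or more of these steps the sum lay within 0.8 kcal/mol of the barrier at ωB97M-V/def2-TZVP; on a next step of the class allow for as much.

This step's own sum, 8.3 kcal/mol, misses its barrier at ωB97M-V/def2-TZVP by 0.2 kcal/mol: within the allowance; with nothing added the two barriers lie 0.4 kcal/mol apart; this step is itself among the 162 steps counted.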